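I start with the drawing: `COC(OC)[SiH2:8][N:3](C)[C:6](C)=[O:7]>>COC(OC)[SiH2:8][O:7]/[C:6](C)=[N:3]/C`. Si8 carries two hydrogens and the dimethoxymethyl group, and it is bonded to N3. N3 also carries a methyl group and is bonded to C6. C6 carries a methyl group and is double-bonded to O7. On the right, Si8 is bonded to O7 and N3 is double-bonded to C6.

The step drawn here, read from left to right, is a 1,3-shift of a silyl group from nitrogen to oxygen.

I fix the bond changes now. Si8-O7 forms. Si8-N3 breaks. C6-O7 drops to a single bond. N3-C6 rises to a double bond.

Now the expectations from these structures. The forecaster pictured the oxygen lone pair attacking silicon as the nitrogen-silicon bond stretched. It thought silicon would tolerate five coordination well. The forecaster expected the tight geometry to impose a barrier all the same. It also expected the partial loss of amide stabilisation to add to that barrier. The forecaster argued that the dimethoxymethyl group would draw electron density from silicon. That should lower the barrier slightly.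

The forecaster reasoned that silicon would bind oxygen more strongly than nitrogen. It expected the amide to give up its stabilisation in the product. It thought the two effects would largely oppose each other. The forecaster concluded that the balance would tip toward the product and that the step would run mildly downhill.

I need an energy next. Unless something else is named, barriers are counted from the reactant at its lowest located minimum and given in electronic energy, in the gas phase, at ωB97M-V/def2-TZVP//B3LYP-D3(BJ)/def2-SVP.

The calculation gives a 10.9 kcal/mol barrier at ωB97M-V/def2-TZVP//B3LYP-D3(BJ)/def2-SVP in the gas phase, in electronic energy, above the reactant at its lowest located minimum. The blind forecast of 26.0 kcal/mol for the barrier in electronic energy above the reactant at its lowest located minimum at ωB97M-V/def2-TZVP//B3LYP-D3(BJ)/def2-SVP in the gas phase proved 15.1 kcal/mol too high.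

Where does the count begin? I try the other starting point, and I get a 10.9 kcal/mol barrier at ωB97M-V/def2-TZVP//B3LYP-D3(BJ)/def2-SVP in the gas phase, in electronic energy, above the minimum at the reactant end of the path.

I keep the structures and change the method. On the geometries optimised at B3LYP-D3(BJ)/def2-SVP, the saddle point's and those of the minima on both sides, the barrier in electronic energy above the reactant at its lowest located minimum in the gas phase comes to 13.2 kcal/mol at B3LYP-D3(BJ)/def2-SVP, 12.7 kcal/mol at B3LYP-D3(BJ)/def2-TZVP, 11.4 kcal/mol at PBE0-D3(BJ)/def2-SVP and 10.9 kcal/mol at ωB97M-V/def2-TZVP.

I take the shifts one at a time. Going from B3LYP-D3(BJ)/def2-SVP to B3LYP-D3(BJ)/def2-TZVP//B3LYP-D3(BJ)/def2-SVP, in electronic energy in the gas phase, moves the barrier, counted from the reactant at its lowest located minimum, by 0.5 kcal/mol: the two values count as about the same. Next, going from B3LYP-D3(BJ)/def2-SVP to PBE0-D3(BJ)/def2-SVP//B3LYP-D3(BJ)/def2-SVP, in electronic energy in the gas phase, lowers the barrier, counted from the reactant at its lowest located minimum, by 1.8 kcal/mol.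

Now I go to the end of the step. The path closes with a reaction energy of 5.5 kcal/mol at ωB97M-V/def2-TZVP//B3LYP-D3(BJ)/def2-SVP in the gas phase, in electronic energy, between the minima at the two ends of the path. I also note a reaction energy of 7.5 kcal/mol at B3LYP-D3(BJ)/def2-SVP in the gas phase, in electronic energy, between the minima at the two ends of the path. I write down a reaction energy of 5.5 kcal/mol at ωB97M-V/def2-TZVP//B3LYP-D3(BJ)/def2-SVP in the gas phase, in electronic energy, between the reactant and the product, each at its lowest located minimum. The blind forecast of -4.0 kcal/mol for the reaction energy in electronic energy between the reactant and the product, each at its lowest located minimum at ωB97M-V/def2-TZVP//B3LYP-D3(BJ)/def2-SVP in the gas phase proved 9.5 kcal/mol too low.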